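`C[C:2](=O)[O:4][CH:1]=O`

Question: what does a methyl group in place of hydrogen on C2 do to the barrier and to the transition state when a mixed formic anhydride gives carbon dioxide and an aldehyde?

The bonds change within a ring of four atoms: C1, O4, C2 and H1. In the reactant, O4 bridges the two carbonyl carbons C1 and C2, and H1 sits on C1. In the products, the former H1 sits on C2 and O4 belongs to carbon dioxide alone. Thus C2-H1 forms, C1-H1 breaks and C2-O4 breaks. The methyl member is `C[C:2](=O)[O:4][CH:1]=O>>C[CH:2]=O.O=[C:1]=[O:4]`, with reactant `C[C:2](=O)[O:4][CH:1]=O`; the hydrogen member has reactant `O=[CH:2][O:4][CH:1]=O` and gives `[CH2:2]=O`. The varied group stands directly on C2, an atom that takes part in one forming and one breaking bond. How high is each barrier? How long is each changing bond at each saddle point, and what charge sits on C2 and O4?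

For the numbers, energies are given in electronic energy at B3LYP-D3/TZVP in the gas phase, unless something else is named, and a barrier is counted from the reactant as the data set optimised it on its own. The energies are the RGD1 data set's own, at B3LYP-D3/TZVP; the set assigned each saddle point to its reaction with a trained classifier and reports no path followed from any of them at a DFT level; bond orders and charges are ours, at B3LYP-D3(BJ)/def2-SVP on the data set's geometries. The calculation gives the effect of the exchange directly: going from the hydrogen member to the methyl member lowers the barrier in electronic energy at B3LYP-D3/TZVP in the gas phase (above the reactant as the data set optimised it on its own) by 1.9 kcal/mol, from 48.8 kcal/mol to 46.9 kcal/mol. For the two reaction energies the calculation finds that the reaction energy in electronic energy at B3LYP-D3/TZVP in the gas phase (between the molecules of the two sides, each as the data set optimised it on its own) for the hydrogen member, -8.7 kcal/mol, and that for the methyl member, -9.4 kcal/mol, are about the same.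

Now the two saddle points, for which by bond order is meant the Wiberg bond order in the IAO basis, by charge the IAO charge, at B3LYP-D3(BJ)/def2-SVP on the data set's geometries. According to the calculation, the transition state is central in both members. The group stands on C2. The bond to ask about next is C2-O4, where the calculation gives that C2-O4 at the transition state of the hydrogen member, 1.89 Å, is shorter than that bond at the transition state of the methyl member, 1.99 Å. Within each member, at the transition state of the methyl member, C2-O4 is further along than C2-H1, and at the transition state of the hydrogen member, C2-O4 is further along than C2-H1. Against the other breaking bond, C2-O4 is further along than C1-H1 at the transition state of the methyl member, and at the transition state of the hydrogen member, C1-H1 is less advanced than C2-O4. The other bond at C2 is C2-H1, and the calculation finds that C2-H1 at the transition state of the methyl member, 1.55 Å, is longer than that bond at the transition state of the hydrogen member, 1.50 Å. What charge sits at the two atoms of the breaking carbon-oxygen bond? The calculation gives that the charge on C2 at the transition state of the hydrogen member, 0.32 e, is more negative than that at the transition state of the methyl member, 0.46 e, and that the charge on O4 at the transition state of the hydrogen member, -0.43 e, is more positive than that at the transition state of the methyl member, -0.46 e. For the remaining quantities of the ring the calculation finds that the two members are about the same in the C1-H1 distance, the charge on H1 and the charge on C1, all at the transition state. Which C2-O4 distance at the transition state goes with which barrier? In this pair the lower barrier in electronic energy at B3LYP-D3/TZVP in the gas phase goes with the longer C2-O4 distance at the transition state.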